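`Br[C:5]#[N+:9][O-:7].CC(=O)N(C)[C:3](C)=[CH2:2]`

What exactly is being changed here? One position and one only: the group on C3, which is tried as acetyl(methyl)amino, trimethylsilyl, acetyl, methylsulfonyl, 4-fluorophenyl, dimethylcarbamoyl, 4-(trifluoromethyl)phenyl and ethoxy. Everything else stays the same in all eight members. One drawn reaction can stand for the series, here the one with the acetyl(methyl)amino group: `Br[C:5]#[N+:9][O-:7].CC(=O)N(C)[C:3](C)=[CH2:2]>>CC(=O)N(C)[C@:3]1(C)[O:7][N:9]=[C:5](Br)[CH2:2]1`.

What has to be read off that drawing before any number is asked for? On one side stands `Br[C:5]#[N+:9][O-:7]`, a chain of C5, N9 and O7 with bromine on C5, a triple bond between C5 and N9, a formal positive charge on N9 and a formal negative charge on O7. On the other side stands an alkene whose double bond runs from C2, a methylene end, to C3, and C3 carries a methyl group and the group that varies. In the drawn product the chain and the two alkene carbons have closed into a ring of O7, N9, C5, C2 and C3. Two bonds form: C5-C2 and O7-C3. As drawn, no bond breaks. C2-C3 drops to a single bond, and C5-N9, triple on the left, is double on the right, with bromine still on C5. In all eight members the reacting atoms form a ring of five atoms at the transition state, and the same labels serve throughout.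

What differs, and where does it sit? The group that varies is bonded directly to C3, a reacting atom, the one that takes up O7, while C2, the end that takes up C5, bears its two hydrogens in every member. The members sort by the atom that joins the group to C3. In `[CH2:2]=[C:3](C)C(C)=O` and `[CH2:2]=[C:3](C)C(=O)N(C)C` that atom is a carbonyl carbon; the acetyl member completes the carbonyl with a methyl group, the dimethylcarbamoyl member with a nitrogen bearing two methyl groups. In `[CH2:2]=[C:3](C)c1ccc(F)cc1` and `[CH2:2]=[C:3](C)c1ccc(C(F)(F)F)cc1` it is a carbon of a benzene ring, and the fluorine or the trifluoromethyl group stands on the ring carbon opposite the bond to C3. The remaining four each put a different element there: nitrogen in the acetyl(methyl)amino member, whose carbonyl stands one atom beyond that nitrogen, oxygen in `[CH2:2]=[C:3](C)OCC`, silicon in `[CH2:2]=[C:3](C)[Si](C)(C)C` and sulfur in `[CH2:2]=[C:3](C)S(C)(=O)=O`, where the sulfur bears two oxygens and a methyl group. In the ethoxy product C3 ends up bonded to two oxygens, O7 and the ethoxy oxygen. One detail of shape belongs to two members: the transition states of the acetyl and the dimethylcarbamoyl members are s-cis, the non-reacting carbonyl group on C3 having its oxygen on the same side of its bond to C3 as the double bond C2-C3.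

Three things stay open. How high is each barrier? Which quantity changes from member to member along with it? And does any relation stand up to a test on a member left out of it?

First the terms of the count: the level is ωB97M-V/def2-TZVP//B3LYP-D3(BJ)/def2-SVP in the gas phase, the energies are given in electronic energy and a barrier is counted from the separated molecules, unless something else is named. By bond order is meant the Wiberg bond order in the IAO basis, by charge the IAO charge, at B3LYP-D3(BJ)/def2-SVP.

C3 is the atom that bears the group. What charge does it have in each member at the start of the path? In rising order of the charge on C3 at the reactant end of the path: the trimethylsilyl member, -0.24 e; the methylsulfonyl member, -0.19 e; the acetyl member, -0.04 e, and the dimethylcarbamoyl member, -0.03 e, about the same; the 4-(trifluoromethyl)phenyl member, 0.03 e, and the 4-fluorophenyl member, 0.03 e, about the same; the acetyl(methyl)amino member, 0.10 e; the ethoxy member, 0.21 e.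

Does the barrier change with that charge in any regular way? Across the series the barrier in electronic energy above the separated molecules at ωB97M-V/def2-TZVP//B3LYP-D3(BJ)/def2-SVP in the gas phase goes up as the charge on C3 at the reactant end of the path goes up. What does a straight line make of it? A line through the 8 members gives the barrier in electronic energy above the separated molecules at ωB97M-V/def2-TZVP//B3LYP-D3(BJ)/def2-SVP in the gas phase a slope of 9.0 kcal/mol per e against the charge on C3 at the reactant end of the path, with r squared 0.73 and a scatter of 0.7 kcal/mol.

A line through eight points has already seen all eight. A sceptic wants to know what it does with a member it was given no chance to see. The ethoxy member is held back for that purpose. A line against the charge on C3 at the reactant end of the path that was fitted without the ethoxy member puts the barrier in electronic energy above the separated molecules at ωB97M-V/def2-TZVP//B3LYP-D3(BJ)/def2-SVP in the gas phase of that member at 10.9 kcal/mol, which came out 0.7 kcal/mol too low.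

That leaves the barriers themselves, taken two members at a time. The barrier in electronic energy above the separated molecules at ωB97M-V/def2-TZVP//B3LYP-D3(BJ)/def2-SVP in the gas phase for the acetyl(methyl)amino member, 10.5 kcal/mol, is higher than that for the trimethylsilyl member, 7.0 kcal/mol. The barrier in electronic energy above the separated molecules at ωB97M-V/def2-TZVP//B3LYP-D3(BJ)/def2-SVP in the gas phase for the acetyl member, 8.0 kcal/mol, and that for the methylsulfonyl member, 8.3 kcal/mol, are about the same. The barrier in electronic energy above the separated molecules at ωB97M-V/def2-TZVP//B3LYP-D3(BJ)/def2-SVP in the gas phase for the dimethylcarbamoyl member, 10.4 kcal/mol, is higher than that for the 4-fluorophenyl member, 9.0 kcal/mol. The barrier in electronic energy above the separated molecules at ωB97M-V/def2-TZVP//B3LYP-D3(BJ)/def2-SVP in the gas phase for the 4-(trifluoromethyl)phenyl member, 8.8 kcal/mol, is lower than that for the ethoxy member, 11.6 kcal/mol. The whole series covers a range of 4.6 kcal/mol between the lowest and the highest value of the barrier in electronic energy above the separated molecules at ωB97M-V/def2-TZVP//B3LYP-D3(BJ)/def2-SVP in the gas phase in the series.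

Where on the path does the saddle point stand, and how far have the bonds come there? The transition state is early in all eight members. In figures, the two forming bonds have made 18% of their change in bond order on average at the transition state of the ethoxy member, and the two forming bonds have made 22% of their change in bond order on average at the transition state of the methylsulfonyl member. How evenly do the two new bonds share the change? The calculation has a synchronicity of 0.62 at the transition state of the acetyl(methyl)amino member, a synchronicity of 0.63 at the transition state of the ethoxy member and a synchronicity of 0.80 at the transition state of the methylsulfonyl member.

Back to C3. What charge does it have once the path has reached the transition state? In rising order of the charge on C3 at the transition state: the trimethylsilyl member, -0.21 e; the methylsulfonyl member, -0.17 e; the acetyl member, -0.01 e, and the dimethylcarbamoyl member, -0.01 e, about the same; the 4-(trifluoromethyl)phenyl member, 0.05 e, and the 4-fluorophenyl member, 0.05 e, about the same; the acetyl(methyl)amino member, 0.13 e; the ethoxy member, 0.25 e.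

Does the charge on C3 at the transition state go along with the barrier?

Among the eight members, in seventeen of the nineteen pairs that differ in both, the lower barrier in electronic energy above the separated molecules at ωB97M-V/def2-TZVP//B3LYP-D3(BJ)/def2-SVP in the gas phase goes with the more negative charge on C3 at the transition state, in the other two with the more positive; in one further pair the barrier differs though that charge does not.

The next atom to ask about is O7, the oxygen that takes up C3 in the drawn ring. What charge does it have at the transition state in each member? In rising order of the charge on O7 at the transition state: the ethoxy member, -0.38 e, and the acetyl(methyl)amino member, -0.37 e, about the same; the dimethylcarbamoyl member, -0.33 e, and the methylsulfonyl member, -0.33 e, and the trimethylsilyl member, -0.33 e, and the 4-fluorophenyl member, -0.32 e, and the 4-(trifluoromethyl)phenyl member, -0.31 e, and the acetyl member, -0.31 e, about the same.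

And C2, the methylene end of the double bond? The two members with a carbonyl carbon on C3 show -0.27 e on C2 at the transition state of the acetyl member and -0.27 e on C2 at the transition state of the dimethylcarbamoyl member. The two members with a benzene ring on C3 show -0.30 e on C2 at the transition state of the 4-fluorophenyl member and -0.29 e on C2 at the transition state of the 4-(trifluoromethyl)phenyl member. With nitrogen and oxygen on C3 the calculation has -0.33 e on C2 at the transition state of the acetyl(methyl)amino member and -0.36 e on C2 at the transition state of the ethoxy member. With silicon and sulfur on C3 it has -0.29 e on C2 at the transition state of the trimethylsilyl member and -0.29 e on C2 at the transition state of the methylsulfonyl member.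

Does the charge on C2 at the transition state go along with the barrier?

Among the eight members, in twelve of the thirteen pairs that differ in both, the lower barrier in electronic energy above the separated molecules at ωB97M-V/def2-TZVP//B3LYP-D3(BJ)/def2-SVP in the gas phase goes with the less negative charge on C2 at the transition state, in the other one with the more negative; in seven further pairs the barrier differs though that charge does not.

One quantity remains, and it compares the separate molecules of the two sides: the reaction energy. All eight products contain the same five-membered ring, with the group that varies on C3. The members can be taken in the groups drawn above. The two with a carbonyl carbon on C3 show a reaction energy of -58.8 kcal/mol in electronic energy between the separate, relaxed molecules of the two sides at ωB97M-V/def2-TZVP//B3LYP-D3(BJ)/def2-SVP in the gas phase for the acetyl member and a reaction energy of -59.7 kcal/mol in electronic energy between the separate, relaxed molecules of the two sides at ωB97M-V/def2-TZVP//B3LYP-D3(BJ)/def2-SVP in the gas phase for the dimethylcarbamoyl member. The two with a benzene ring on C3 show a reaction energy of -59.2 kcal/mol in electronic energy between the separate, relaxed molecules of the two sides at ωB97M-V/def2-TZVP//B3LYP-D3(BJ)/def2-SVP in the gas phase for the 4-fluorophenyl member and a reaction energy of -59.0 kcal/mol in electronic energy between the separate, relaxed molecules of the two sides at ωB97M-V/def2-TZVP//B3LYP-D3(BJ)/def2-SVP in the gas phase for the 4-(trifluoromethyl)phenyl member. With nitrogen and oxygen on C3 the step has a reaction energy of -61.4 kcal/mol in electronic energy between the separate, relaxed molecules of the two sides at ωB97M-V/def2-TZVP//B3LYP-D3(BJ)/def2-SVP in the gas phase for the acetyl(methyl)amino member and a reaction energy of -60.9 kcal/mol in electronic energy between the separate, relaxed molecules of the two sides at ωB97M-V/def2-TZVP//B3LYP-D3(BJ)/def2-SVP in the gas phase for the ethoxy member. With silicon and sulfur on C3 it has a reaction energy of -58.3 kcal/mol in electronic energy between the separate, relaxed molecules of the two sides at ωB97M-V/def2-TZVP//B3LYP-D3(BJ)/def2-SVP in the gas phase for the trimethylsilyl member and a reaction energy of -60.0 kcal/mol in electronic energy between the separate, relaxed molecules of the two sides at ωB97M-V/def2-TZVP//B3LYP-D3(BJ)/def2-SVP in the gas phase for the methylsulfonyl member.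

Does the reaction energy go along with the barrier here?

Among the eight members, in every pair that differs in both, the lower barrier in electronic energy above the separated molecules at ωB97M-V/def2-TZVP//B3LYP-D3(BJ)/def2-SVP in the gas phase goes with the higher reaction energy between the separate, relaxed molecules of the two sides; in eight further pairs the barrier differs though the reaction energy does not.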